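Two bonds have to break in `C[C:8]1=[C:3](c2ccccc2)[C@H:1]2[O:4][C:6](=O)[C@:5]1(Cl)[CH:10]=[CH:11]2>>O=[C:6]=[O:4].C[c:8]1[c:5](Cl)[cH:10][cH:11][cH:1][c:3]1-c1ccccc1`, C5-C6 and C1-O4, and what has to be made is added bond order between atoms already joined. The step drawn here, read from left to right, is a retro-Diels-Alder loss of carbon dioxide from the bicyclic adduct of a 2-pyrone and an alkyne. In the reactant, C1 and C5 are the two bridgeheads, and three bridges of two atoms each run between them. Every ring of the drawn molecule is six-membered. One bridge is the lactone: C1 carries the ring oxygen O4, O4 is bonded to the carbonyl carbon C6, and C6 is bonded to C5. The second bridge is the alkene C3-C8, with phenyl on C3, which is bonded to C1, and methyl on C8, which is bonded to C5. The third is the alkene C10-C11, with one hydrogen on each carbon, C11 bonded to C1 and C10 bonded to C5. Beyond the bridges, C1 bears a hydrogen and C5 a chlorine. Once C5-C6 and C1-O4 are broken, O4-C6 rises to a double bond, and C6 leaves with both oxygens as carbon dioxide. The six remaining ring carbons make up the new benzene ring of `C[c:8]1[c:5](Cl)[cH:10][cH:11][cH:1][c:3]1-c1ccccc1`: C5-C10, C5-C8, C11-C1 and C1-C3 gain double-bond character, while C10-C11 and C8-C3, double in the reactant, become bonds of that ring. Outside the ring, C1 now bears hydrogen alone and C5 chlorine alone. Electronic energies in the gas phase, barriers from the reactant at its lowest located minimum; both levels on geometries from B3LYP-D3(BJ)/def2-SVP. +4.3 kcal/mol: by so much this step's barrier moves from B3LYP-D3(BJ)/def2-SVP, 15.2 kcal/mol, to ωB97M-V/def2-TZVP, 19.5 kcal/mol. In its class, 357 steps computed alike, the same change comes to +4.8 kcal/mol in the median and to between +4.3 kcal/mol and +5.3 kcal/mol in eight of ten: this step lies at the lower edge of that span. For a next step of this class computed alike, add the class's median to its barrier at B3LYP-D3(BJ)/def2-SVP and allow 0.5 kcal/mol either way for the barrier at ωB97M-V/def2-TZVP: it held in eight of ten or more of these steps. Left as it stands, this step's 15.2 kcal/mol at B3LYP-D3(BJ)/def2-SVP lies 4.3 kcal/mol from its barrier at ωB97M-V/def2-TZVP; the sum with the median, 20.0 kcal/mol, is 0.5 kcal/mol off, within the allowance. This step belongs to the 357 steps counted.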